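Which bonds have to be made and which broken, and between which labelled atoms? You read them off the step as drawn: `Fc1ccc([C:1]#[N+:5][CH2-:7])cc1.c1cc(C[C:6]#[CH:2])co1>>Fc1ccc([C:1]2=[N:5][CH2:7][CH:2]=[C:6]2Cc2ccoc2)cc1`. As drawn, from left to right, this step is a 1,3-dipolar cycloaddition of a nitrile ylide to an alkyne.

Take the molecules on the left one at a time. Here is the nitrile ylide, `Fc1ccc([C:1]#[N+:5][CH2-:7])cc1`. Its C1 carries a para-fluorophenyl group and is joined to N5 by a carbon-nitrogen triple bond. Where do the formal charges stand? The positive charge is on N5, and the negative charge is on C7, a methylene end. Beside it stands the alkyne, `c1cc(C[C:6]#[CH:2])co1`. You can see that it is a terminal alkyne: C2 is the end carbon and holds a hydrogen. C6 is the inner carbon, and it carries a methylene link to a furan ring, attached at a beta position of that ring.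

On the right you find one molecule, `Fc1ccc([C:1]2=[N:5][CH2:7][CH:2]=[C:6]2Cc2ccoc2)cc1`. What is new in it? Two bonds form. C1-C6 is a new bond, joining the aryl-bearing carbon of the ylide to the inner carbon of the alkyne. C7-C2 is a new bond as well, joining the methylene end to the end carbon of the alkyne. And what is gone? No bond breaks as drawn. C6-C2, a triple bond on the left, stands as a double bond on the right, and the carbon-nitrogen triple bond of the ylide stands as a double bond there too. The product is drawn with no formal charges. How large is the new ring? It has five members: four carbons and one nitrogen.

The class is one in which two molecules become one; both reaction energies are taken between the separate, relaxed molecules of the two sides, the reactant side's energy being taken off the product side's; the geometries, the harmonic frequencies and the energies all come from one level, B3LYP-D3(BJ)/def2-SVP in the gas phase; each species counts as an ideal gas at 1 atm, 298.15 K. For this step the calculation gives a reaction energy of -92.2 kcal/mol in electronic energy and of -72.7 kcal/mol in free energy: its correction is +19.5 kcal/mol. By itself the entropy term is +15.2 kcal/mol: of two molecules' translation and rotation only one molecule's is left in the product; the remaining +4.3 kcal/mol of the correction comes from zero-point energy and thermal enthalpy. Over 22,021 computed steps of every class in which two molecules become one (up to 28 non-hydrogen atoms), around a median of +18.1 kcal/mol, four in five of the corrections lie from +16.1 kcal/mol to +19.7 kcal/mol; so a step of no known class is estimated by its electronic reaction energy plus 18.1 kcal/mol, with 2.0 kcal/mol as the margin. That count is mostly of cycloadditions, though, and a whole class of any kind can lie outside its margin, often at about 15 kcal/mol. Set apart as this class, 296 counted steps show a median correction of +19.5 kcal/mol, with +18.7 kcal/mol to +20.5 kcal/mol for four in five; this step lies inside that range. To estimate the reaction energy in free energy of a further step of this class, add 19.5 kcal/mol to its electronic reaction energy and allow 1.0 kcal/mol (how far that range reaches from its median); neither margin says how accurate a reaction energy is at this level: each measures the spread of the correction. For this step the coarser estimate is -74.1 kcal/mol, the computed value -72.7 kcal/mol: 1.4 kcal/mol away, inside the coarser rule's margin of 2.0 kcal/mol. With the class's median, -92.2 kcal/mol plus 19.5 kcal/mol, the estimate for this step, -72.7 kcal/mol, meets the computed value to the tenth; of the two the class's rule lands nearer.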